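I start with the drawing: `C/[CH:3]=[CH:7]/[CH2:4][O:9]/[CH:1]=[CH:5]\c1cccc(C#N)c1`. C3 carries a methyl group and is double-bonded to C7. C7 is joined to C4, a methylene carbon, and C4 is bound to O9. O9 is bound to C1, and C1 is double-bonded to C5. C5 carries a phenyl ring with a cyano group on it. Six atoms run in a row: C3, C7, C4, O9, C1, C5. C3 and C5 are the two ends of that row, and each bears a substituent.

Now the change as drawn: `C/[CH:3]=[CH:7]/[CH2:4][O:9]/[CH:1]=[CH:5]\c1cccc(C#N)c1>>C[C@@H:3]([CH:7]=[CH2:4])[C@H:5](c1cccc(C#N)c1)[CH:1]=[O:9]`. C5-C3 forms. O9-C4 breaks. C1-O9 rises to a double bond. C4-C7 rises to a double bond. C5-C1 drops to a single bond. C7-C3 drops to a single bond.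

The fork lies elsewhere. Both paths make and break these same bonds, from the same reactant. They go by two names, chair and boat. At the saddle point, the six atoms of the reacting ring lie roughly as in the chair form of cyclohexane on one path and as in its boat form on the other. The chair path ends in `[CH2:4]=[CH:7][C@H:3](C)[C@@H:5]([CH:1]=[O:9])c1cccc(C#N)c1`, the boat path in `[CH2:4]=[CH:7][C@H:3](C)[C@H:5]([CH:1]=[O:9])c1cccc(C#N)c1`. I compare the two drawings: C3 has the same configuration in both, and C5 has the opposite one.

I need a gauge of bond change. The bond orders are of Wiberg's kind, in the IAO basis, at B3LYP-D3(BJ)/def2-SVP. Three questions, then. How far has each bond come at each saddle point? How high is each barrier? What goes with the barrier in this pair?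

I take the chair path. Its optimised structure has C5-C3 at 2.52 Å and O9-C4 at 2.07 Å at the chair transition state. Which of the two bonds has moved further? O9-C4 is further along than C5-C3 at the chair transition state. I note that and move on.

Now the boat path, with the same two bonds. Its saddle point has C5-C3 at 2.58 Å and O9-C4 at 2.15 Å at the boat transition state. Again I ask which bond has moved further. O9-C4 is further along than C5-C3 at the boat transition state. Where does each saddle point stand along its path? The transition state is central in both paths.

Energies now. What follows is electronic energy at ωB97M-V/def2-TZVP on geometries from B3LYP-D3(BJ)/def2-SVP in the gas phase, with each barrier counted from the reactant at its lowest located minimum, wherever nothing else is named. How high are the two barriers? Going from the boat path to the chair path lowers the barrier in electronic energy above the reactant at its lowest located minimum at ωB97M-V/def2-TZVP//B3LYP-D3(BJ)/def2-SVP in the gas phase by 4.5 kcal/mol, from 34.7 kcal/mol to 30.2 kcal/mol. The chair path is favoured over the boat path, of the paths computed.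

Side by side, what do the saddle points show? I take the balance between the two bonds. The synchronicity at the boat transition state, 0.49, is smaller than that at the chair transition state, 0.56. How much bond change has been made overall? The mean share of their change in bond order that the two forming and breaking bonds have made at the boat transition state, 47%, and that at the chair transition state, 45%, are about the same. I turn to the products. The reaction energy in electronic energy between the reactant and the product, each at its lowest located minimum at ωB97M-V/def2-TZVP//B3LYP-D3(BJ)/def2-SVP in the gas phase on the boat path, -12.3 kcal/mol, and that on the chair path, -12.3 kcal/mol, are about the same. A second pair of barriers stands beside the ones I have. The barrier in electronic energy above the reactant at its lowest located minimum at B3LYP-D3(BJ)/def2-SVP in the gas phase on the chair path, 23.7 kcal/mol, is lower than that on the boat path, 27.5 kcal/mol.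

Back to the saddle points and their lengths. C5-C3 at the boat transition state, 2.58 Å, is longer than that bond at the chair transition state, 2.52 Å. O9-C4 at the boat transition state, 2.15 Å, is longer than that bond at the chair transition state, 2.07 Å. Does the O9-C4 distance at the transition state go along with the barrier in this pair? In this pair the lower barrier in electronic energy above the reactant at its lowest located minimum at ωB97M-V/def2-TZVP//B3LYP-D3(BJ)/def2-SVP in the gas phase goes with the shorter O9-C4 distance at the transition state.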